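Let us put the reaction on the board: `FC(F)(F)c1ccc(/[CH:9]=[CH:8]/[CH2:3][SiH3:1])cc1>>FC(F)(F)c1ccc([C@@H:9]([CH:8]=[CH2:3])[SiH3:1])cc1`. Si1 sits on C3, C3 is joined to C8, and C8 carries the double bond to C9, where the 4-(trifluoromethyl)phenyl group stands. Reading across the arrow, Si1-C9 forms and Si1-C3 breaks, in the same step, while C3-C8 rises to a double bond and C8-C9 drops to a single bond. Now we draw the partner, `CC(C)(C)/[CH:9]=[CH:8]/[CH2:3][SiH3:1]`: the same chain, with a tert-butyl group on C9. That is the one change, and it stands directly on an atom that gains a bond to silicon. C8 lies between that atom and C3, the atom that gives silicon up.

Two questions stand open. What does the exchange of groups do to the barrier, and what does it do to each of the two bonds at silicon at the transition state? For the energies we agree on one convention: unless the sentence names something else, read every energy as electronic energy at ωB97M-V/def2-TZVP on geometries from B3LYP-D3(BJ)/def2-SVP in the gas phase and every barrier as measured from the reactant at its lowest located minimum. In the calculation, going from the 4-(trifluoromethyl)phenyl member to the tert-butyl member raises the barrier in electronic energy above the reactant at its lowest located minimum at ωB97M-V/def2-TZVP//B3LYP-D3(BJ)/def2-SVP in the gas phase by 2.8 kcal/mol, from 46.8 kcal/mol to 49.6 kcal/mol.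

Now the transition states, and for them we also fix our terms: by bond order is meant the Wiberg bond order in the IAO basis, by charge the IAO charge, at B3LYP-D3(BJ)/def2-SVP. The group we changed stands on C9. We ask about Si1-C9 now: how long is it in each member, and what charges sit at its two ends? The two members are about the same in the Si1-C9 distance, the charge on Si1 and the charge on C9, all at the transition state. We spend our time on the other bond. How long is Si1-C3, the bond that breaks, in each member? In the optimised structures, Si1-C3 at the transition state of the tert-butyl member, 2.30 Å, is shorter than that bond at the transition state of the 4-(trifluoromethyl)phenyl member, 2.43 Å. Each member can now be read on its own, with both bonds on the board: Si1-C9 at the transition state of the 4-(trifluoromethyl)phenyl member, 2.35 Å, is shorter than Si1-C3, 2.43 Å, while Si1-C9 at the transition state of the tert-butyl member, 2.32 Å, and Si1-C3, 2.30 Å, are about the same. Which of the two has come further in each? At the transition state of the 4-(trifluoromethyl)phenyl member, Si1-C3 is further along than Si1-C9, and at the transition state of the tert-butyl member, Si1-C3 is further along than Si1-C9. Where does each saddle point sit on its path? We find that the transition state is central in both members. What charge does C3 carry in each? The charge on C3 at the transition state of the tert-butyl member, -0.46 e, is more negative than that at the transition state of the 4-(trifluoromethyl)phenyl member, -0.40 e.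

We follow the path to its end, the product with silicon on C9. What energy separates the product from the reactant in each member? The reaction energy in electronic energy between the reactant and the product, each at its lowest located minimum at ωB97M-V/def2-TZVP//B3LYP-D3(BJ)/def2-SVP in the gas phase for the 4-(trifluoromethyl)phenyl member, 4.5 kcal/mol, and that for the tert-butyl member, 3.9 kcal/mol, are about the same.

Does the Si1-C3 distance at the transition state go along with the barrier in this pair?

In this pair the lower barrier in electronic energy above the reactant at its lowest located minimum at ωB97M-V/def2-TZVP//B3LYP-D3(BJ)/def2-SVP in the gas phase goes with the longer Si1-C3 distance at the transition state.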